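The isopropyl member: `CC(C)[N+:8]([B-:9](F)(F)[CH2:4][CH:1]=[CH2:3])=[CH2:2]>>CC(C)[N:8]([B:9](F)F)[CH2:2][CH2:3][CH:1]=[CH2:4]`

The (methoxycarbonyl)methyl member: `COC(=O)C[N+:8]([B-:9](F)(F)[CH2:4][CH:1]=[CH2:3])=[CH2:2]>>COC(=O)C[N:8]([B:9](F)F)[CH2:2][CH2:3][CH:1]=[CH2:4]`

One class holds both reactions shown: taken from left to right as drawn, either one is a transfer of the allyl group from boron to the imine carbon within the adduct of an allylborane with an imine, over a ring of six, giving an aminoborane.

Both reactions have the same core of atoms on each side. On the left-hand side of each stands an adduct in which N8, formally positive, is bonded to B9, formally negative. N8 also carries the methylene carbon C2 through a double bond, and B9 carries two fluorine atoms and an allyl chain, attached through C4, with its double bond between C1 and C3. On the right-hand side stands a neutral aminoborane, in which N8 and B9 bear no formal charge and a chain of four carbons runs from N8 through C2, C3 and C1 to the terminal carbon C4. The right-hand side has the new bond C3-C2, and C4-B9 is gone. C3-C1 drops to a single bond, N8-C2 drops to a single bond, and C1-C4 rises to a double bond. The one group that is changed is the group on N8: an isopropyl group in the isopropyl member, a (methoxycarbonyl)methyl group in the (methoxycarbonyl)methyl member. On both sides it is bonded directly to N8, one of the atoms whose bonds change. In the (methoxycarbonyl)methyl member a methylene carbon links N8 to the ester group, whose carbonyl carbon stands two bonds from N8.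

The same structures, those optimised in the gas phase, are used in both media; for both members the reaction energy is taken between the reactant and the product, each at its lowest located minimum, right-hand side less left-hand side; lower means further towards the negative; at 1.0 kcal/mol or less apart, two reaction energies are too close to call; only the medium changes; the reaction energies stay electronic and at B3LYP-D3(BJ)/def2-SVP.

The isopropyl member's reaction energy in the gas phase amounts to -22.6 kcal/mol, the (methoxycarbonyl)methyl member's to -25.7 kcal/mol, so that the (methoxycarbonyl)methyl member lies 3.1 kcal/mol lower.

In a conductor-like polarizable continuum model of acetonitrile, -17.1 kcal/mol is computed as the reaction energy of the isopropyl member, -21.3 kcal/mol as that of the (methoxycarbonyl)methyl member, so that the (methoxycarbonyl)methyl member lies 4.2 kcal/mol lower.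

Run the (methoxycarbonyl)methyl member's reaction forwards and the isopropyl member's backwards, on paper: the energy of that exchange is the (methoxycarbonyl)methyl member's reaction energy less the isopropyl member's.

Putting the conductor-like model of acetonitrile in place of the gas phase shifts the isopropyl member's reaction energy by +5.5 kcal/mol and the (methoxycarbonyl)methyl member's by +4.4 kcal/mol: the difference goes from -3.1 kcal/mol to -4.2 kcal/mol, a change of 1.1 kcal/mol.

From 134 reactions of this class 182 pairs were formed and counted: a pair's difference changes by a median of 0.6 kcal/mol, against 5.5 kcal/mol for a reaction energy alone, both as sizes; in eight pairs out of ten the change is 1.2 kcal/mol or less; of 102 pairs with a lower member in the gas phase, that member is still the lower in the conductor-like model of acetonitrile in 86, the other one in none, and the call is too close in 16; the pairs counted for the class include this pair.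

If a pair is a new one of this class, the difference in the gas phase is kept as the estimate in the conductor-like model of acetonitrile, with 1.2 kcal/mol either way covering eight cases out of ten; the ranking is kept in 86 of 102 ranked pairs; for a single reaction energy the median shift is 5.5 kcal/mol: at least twice a difference's 0.6 kcal/mol; whether the continuum model is right in itself, these counts do not say.

This pair's own difference changes by 1.1 kcal/mol between the two settings, within the rule's 1.2 kcal/mol; the ranking is the same both times: the (methoxycarbonyl)methyl member lies lower in the gas phase and in the conductor-like model of acetonitrile.

How often such an estimate holds was counted on some computed cases of the class; for further cases it may hold less often.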